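In `C=C1O[C:9]1([OH:1])[CH:2]=[CH2:8]>>C=C1O/[C:9]1=[CH:2]/[CH2:8][OH:1]`, C8-O1 has to be made and C9-O1 has to be broken. The steps of one class all share one pattern of changing bonds between the same elements; in this step a carbon-oxygen bond forms, a carbon-oxygen bond breaks, a carbon-carbon single bond becomes a double bond and a carbon-carbon double bond becomes a single bond; the members are steps that start from one molecule, taken from two public data sets and computed anew. Of a structure only the changing bonds, and which of them have an atom in common, decide on membership; 10 non-hydrogen atoms is the largest member's size. The reactant is built on a three-membered oxirane ring of C9, the ring oxygen and a second ring carbon, and this second ring carbon carries an exocyclic methylene group. C9 bears no hydrogen: its four bonds run to the ring oxygen, to the second ring carbon, to the hydroxyl oxygen O1 and to C2. C2 and C8 are the two carbons of a vinyl group, with one hydrogen on the inner atom C2 and two on the terminal atom C8. Reactant and product are isomers. At the saddle point O1, C9, C2 and C8 form a ring of four atoms. C8-C2 drops to a single bond, and C9-C2 rises to a double bond. In the product each of the two ring carbons bears an exocyclic double bond, the new one running from C9 to C2, and C8, now a methylene carbon, bears the hydroxyl group. Gas phase, electronic energies, barriers from the minimum at the reactant end of the path; the geometries come from B3LYP-D3(BJ)/def2-SVP. The barrier of this step: 83.1 kcal/mol at B3LYP/def2-SVP; 82.7 kcal/mol at B3LYP-D3(BJ)/def2-SVP; the move, -0.4 kcal/mol. Eight of ten of the 302 steps of its class computed alike show a move between -1.1 kcal/mol and +0.2 kcal/mol, with a median of -0.4 kcal/mol: this step lies inside that span. A small median move, -0.4 kcal/mol: the allowance is what to mind; for a next step computed alike expect the barrier at B3LYP-D3(BJ)/def2-SVP within 0.7 kcal/mol of its barrier at B3LYP/def2-SVP plus the class's median: the sum lay that near in eight of ten or more of the steps counted. Taken as it is, this step's barrier at B3LYP/def2-SVP misses the one at B3LYP-D3(BJ)/def2-SVP by 0.4 kcal/mol; the class's median added gives a sum of 82.7 kcal/mol, 0.0 kcal/mol away: within the allowance. This step is one of the 302 steps counted.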